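At the reactant end of the path, before any bond has started to change, there is one neutral molecule, `CO[B:4](OC)[CH2:5][C:9](C(F)F)=[O:2]`. Its boron atom, B4, carries two methoxy groups and one carbon, C5. C5 is a methylene carbon, with two hydrogens, and it joins B4 to the carbonyl carbon C9. C9 holds a double bond to O2 and also bears a difluoromethyl group, whose carbon carries two fluorines and one hydrogen. Boron and the carbonyl oxygen stand apart in this drawing: O2 is bound to C9 alone, and two bonds, B4-C5 and C5-C9, lie along the chain between B4 and C9.

The reaction as drawn is `CO[B:4](OC)[CH2:5][C:9](C(F)F)=[O:2]>>CO[B:4](OC)[O:2][C:9](C(F)F)=[CH2:5]`.

The step drawn here, read from left to right, is a 1,3-shift of boron from carbon to oxygen in an alpha-boryl ketone.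

Four bonds take part in this step, all of them among the atoms B4, C5, C9 and O2. At boron, one bond is made and one is lost. B4-O2 forms. B4-C5 breaks. Along the carbon-oxygen chain, the two remaining bonds exchange their drawn orders. C5-C9 rises to a double bond. C9-O2 drops to a single bond.

The product is `CO[B:4](OC)[O:2][C:9](C(F)F)=[CH2:5]`, an isomer of the reactant and again a single neutral molecule. In it B4 is bound to three oxygens: O2 and those of the two methoxy groups. Boron carries no carbon in this structure. O2 is now bound to both C9 and B4, and so links the boron to the carbon skeleton through oxygen. C5 has become a terminal methylene end, doubly bound to C9 and still carrying its two hydrogens. C9 remains the atom that bears the difluoromethyl group, now as a carbon of the alkene. The groups at the reacting atoms stay where they are drawn: the two methoxy groups on B4, the difluoromethyl group on C9, the two hydrogens on C5.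

How far a bond has come means the share that it has made of its change in Wiberg bond order between the path's two ends; energies are electronic, at B3LYP-D3(BJ)/def2-SVP, in the gas phase, counted from the minimum at the reactant end of the path.

The step has a barrier of 30.6 kcal/mol and a reaction energy of -12.5 kcal/mol.

The saddle point has B4-O2 at 1.67 Å (bond order 0.55) and B4-C5 at 1.86 Å (bond order 0.53).

On the mean the two forming and breaking bonds have come 49% of their way at the saddle point; the 59 steps of its class computed alike show a median of 52%, eight of ten between 49% and 54%: this step lies at the lower edge of that span, within a point of its end.

Up to a reaction energy of -13.4 kcal/mol, their median, these steps make up the more downhill half, with saddle points at a median of 51%; the other half at 52%: within a point of each other: in this class the two halves do not part; this step is of the less downhill half.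

The 154 classes computed alike, cut in three by their median reaction energies: in the most downhill third (-108.0 kcal/mol to -35.0 kcal/mol) the classes' saddle points lie at a median of 26%, in the middle third at 39%, in the third at the uphill end (-10.0 kcal/mol to +38.3 kcal/mol) at 51%; this step's class, at -13.4 kcal/mol, is of the middle third; for related steps textbooks know this direction, the more downhill the earlier the saddle point, as the Hammond postulate.

Over the steps of this step's class the bond in B4-O2's place is the further along at the saddle point in 51 of every 100, the one in B4-C5's place in 0; in 49 the two are level or no call can be made; for this step no call can be made.

A next step of this step's class has 3 points to allow for around the class's median: eight of ten or more of its steps keep within that.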